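The forecaster pictured a two-point shuttle at first sight of the two molecules. Reactants and products as drawn are `CC(C)(C)O[C@:7](Oc1ccccc1)([N@@H+:11]1CC2(CCCCC2)OC(=O)[C@@H]1Cc1ccccc1)[O-:4].[O:5]=[c:8]1[nH:10]cccc1>>C1C2(OC([C@H](Cc3ccccc3)[N:11]([C@:7]([OH:4])(OC(C)(C)C)Oc3ccccc3)C2)=O)CCCC1.c1cc[c:8]([OH:5])[n:10]c1`. In kind, the step is a proton relay by way of 2-pyridone that turns a zwitterionic tetrahedral adduct into the neutral form.

On the left, N11 carries H11 and a positive charge, and O4 on C7 carries a negative charge. C7 also bears a tert-butoxy group and a phenoxy group. In the pyridone, H10 sits on the ring nitrogen N10, and O5 is doubly bonded to C8. Two bonds form, O4-H10 and H11-O5, and two break, N11-H11 and N10-H10.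

The forecaster reasoned that N10 would hand H10 to O4 while O5 would take H11 from N11. It argued that charges on adjacent centres should be very costly in the gas phase. It reasoned that the alkoxide oxygen should be an extremely strong base, and that the two oxygens on C7 should temper it slightly. The forecaster judged the ammonium proton unusually acidic, with two oxygens on the neighbouring carbon and the lactone carbonyl close by. Both pulls should favour transfer. The forecaster expected a concerted but asynchronous event. H10 should lie close to O4 in the transition structure, since the alkoxide would pull hardest. H11 would move in concert toward O5 as that oxygen gained negative charge. N10-H10 should therefore be clearly stretched at the saddle point. H11 should sit near the centre or somewhat nearer N11, and H11-O5 should stay stretched in that case. In the forecaster's view the barrier should be mostly the cost of moving two light atoms along short contacts, and it should also include some reorganisation of the tert-butoxy and phenoxy groups.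

Then to the calculation. The origin of energies and structures is OrbMol v2, which is a neural network potential. The zero is the minimum on the reactant side, with gas-phase electronic energy; in that minimum the molecules form a single complex.

For the relay itself the calculation returns a barrier of 6.2 kcal/mol. The blind guess of 2.5 kcal/mol for the barrier was 3.7 kcal/mol too low. Next comes a reaction energy that comes to -1.9 kcal/mol from start to end of the path, with the products still together as one complex. One conformer and arrangement of the partners was followed, and a lower one is not ruled out.

Now the saddle point itself, bond by bond. The bond orders are Wiberg values, taken from GFN2-xTB. The two bonds that break, N11-H11 and N10-H10, show an N11-H11 bond order of 0.53 at the saddle point and an N10-H10 bond order of 0.41. The two bonds that form, O4-H10 and H11-O5, show an O4-H10 bond order of 0.45 and an H11-O5 bond order of 0.35. The two carbon-oxygen bonds on the list come in with a C7-O4 bond order of 1.14 and an O5-C8 bond order of 1.33.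

A chemist reads lengths just as readily. In the reactants the pyridone shows an N10-H10 separation of 1.05 Å at the reactant end, and the saddle point shows N10-H10 measuring 1.29 Å in the transition state. The guess of 1.40 Å for N10-H10 was 0.11 Å too long. On the substrate, the ammonium nitrogen shows an N11-H11 distance of 1.05 Å in the path's first minimum, and the saddle point shows an N11-H11 separation of 1.21 Å at the saddle. Setting the two breaking bonds side by side, N10-H10 at the saddle point, 1.29 Å, is longer than N11-H11, 1.21 Å. For the oxygen of the substrate, the saddle point has O4-H10 measuring 1.19 Å at the saddle point, and the product has an O4-H10 length of 1.00 Å in the path's last minimum. One length remains, on the pyridone oxygen. The saddle point has H11-O5 of length 1.29 Å at the saddle point, and the product has H11-O5 measuring 0.99 Å at the product end of the path. The blind guess of 1.45 Å for H11-O5 at the transition state came out 0.16 Å too long. The potential approximates ωB97M-V/def2-TZVPD. A shift fitted to DFT on similar steps lowered the energy of the saddle point by three tenths of a kcal/mol. Zero-point energy is not part of the electronic energies, and a hydrogen moves in this step.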